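A: The forecaster saw the structures, the bonds that change, the level, the medium and what was asked, and it saw no number from the calculation. This is the step as drawn: `C[C:9]1=[C:6](C#N)[C@:4]2(C#N)[CH:7]=[CH:10][C@H:11]1[CH2:2][CH2:3]2>>C[c:9]1[cH:11][cH:10][cH:7][c:4](C#N)[c:6]1C#N.[CH2:2]=[CH2:3]`.

B: As drawn, from left to right, this step is a retro-Diels-Alder loss of an alkene from a bicyclooctadiene to an arene.

A: Start with the drawing. The ring that remains runs through C4, C6, C9, C11, C10 and C7. C4 and C11 are the bridgeheads, and the bridge C2-C3 links them as well. C4 and C6 each carry a cyano group, C9 carries the methyl group and C11 carries a hydrogen. C4-C3 and C11-C2 break, the bridge leaves as `C=C`, and `Cc1cccc(C#N)c1C#N` remains.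

B: What did the forecaster make of the barrier?

A: The forecaster reasoned that both bonds would have to give way before the new ring could pay back, and it expected this to cost activation energy. It expected the cyano groups and the emerging arene to lower that cost.

B: And where should the saddle point lie?

A: The forecaster judged that the step would release a great deal of energy. It concluded that the saddle point should lie on the reactant side, with an early transition state.

B: What about the two breaking bonds?

A: The forecaster argued that stretching C4-C3 would build up density at C4 for the cyano group to delocalize. It reasoned that C11 would offer no such help, and it expected C4-C3 to end up longer than C11-C2.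

B: Now the calculation. Is there a proper saddle point?

A: The optimised structure has a single imaginary frequency of 538i cm-1.

B: What are the lengths at C4-C3?

A: The computed path has C4-C3 at 1.58 Å at the reactant end of the path and C4-C3 at 2.15 Å at the transition state. The forecast of 2.32 Å for C4-C3 is 0.17 Å longer than the calculated value.

B: And at the other bridgehead?

A: The same path has C11-C2 at 1.57 Å at the reactant end of the path and C11-C2 at 2.07 Å at the transition state. The forecast of 2.18 Å for C11-C2 is 0.11 Å longer than the calculated value and counts as a hit.

B: Now the energies. What separates the two sides?

A: Unless the sentence names something else, read every energy as electronic energy with zero-point energy at ωB97M-V/def2-TZVP on geometries from B3LYP-D3(BJ)/def2-SVP in the gas phase and every barrier as measured from the reactant at its lowest located minimum. The step comes with a reaction energy that comes to 0.2 kcal/mol between the separate, relaxed molecules of the two sides, in electronic energy with zero-point energy at ωB97M-V/def2-TZVP//B3LYP-D3(BJ)/def2-SVP in the gas phase. At this level the step is about thermoneutral, so the forecast of a large release of energy does not hold.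

B: And the climb to the saddle point?

A: Keeping the structures of the saddle point and of the minima on both sides as B3LYP-D3(BJ)/def2-SVP gave them, the barrier in electronic energy with zero-point energy above the reactant at its lowest located minimum in the gas phase is 25.7 kcal/mol at B3LYP-D3(BJ)/def2-SVP, 23.4 kcal/mol at B3LYP-D3(BJ)/def2-TZVP, 32.0 kcal/mol at PBE0-D3(BJ)/def2-SVP, 30.2 kcal/mol at PBE0-D3(BJ)/def2-TZVP and 33.2 kcal/mol at ωB97M-V/def2-TZVP. The blind forecast of 34.0 kcal/mol for the barrier in electronic energy with zero-point energy above the reactant at its lowest located minimum at ωB97M-V/def2-TZVP//B3LYP-D3(BJ)/def2-SVP in the gas phase lies 0.8 kcal/mol over the calculated value and counts as a hit.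

B: Last, what does the transition state look like?

A: By bond order is meant the Wiberg bond order in the IAO basis, by charge the IAO charge, at B3LYP-D3(BJ)/def2-SVP. The saddle point carries a bond order of 0.43 for C4-C3 at the transition state, a bond order of 0.49 for C11-C2 and a bond order of 1.42 for C2-C3. Around the ring stand a bond order of 1.67 for C7-C10 and a bond order of 1.54 for C9-C6.

B: How do the two breaking bonds compare?

A: C4-C3 stands at 53% of its change in bond order, and C11-C2 stands at 49% of its change in bond order. At the transition state, C4-C3 and C11-C2 are about equally far along. C4-C3 makes up 44% of the stretching of the two breaking bonds in the imaginary mode, and C11-C2 makes up 56% of the stretching of the two breaking bonds in the imaginary mode.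

B: And the course of the whole path?

A: Along the path the bonds change in one stage. On average the two breaking bonds stand at 51% of their change in bond order at the transition state. The blind forecast that the transition state would be early does not hold: the saddle point is central.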